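I read the drawings before anything else. The methyl member is `C/N=C(\C)CC(C)=O`, the amino member is `C/N=C(\C)CC(N)=O`. With labels, the step for the methyl member is `C/[N:7]=[C:9](\C)[CH2:8][C:4](C)=O>>C[N:7]([C:4](C)=O)[C:9](C)=[CH2:8]`. N7 is the imine nitrogen and bears a methyl group. C9 is the imine carbon and bears a methyl group too. C8 is the methylene carbon between C9 and C4. C4 is the carbonyl carbon.

Now the bonds. C4-N7 forms. C8-C4 breaks. In the product C8-C9 is drawn double and C9-N7 is drawn single. The acyl group sits on carbon in the reactant and on nitrogen in the product. The reacting atoms N7, C9, C8 and C4 form a ring of four atoms at the saddle point.

What is changed? Only the group on C4: methyl in one member, amino in the other. It sits directly on a reacting atom, the one atom that takes part in both the forming bond and the breaking bond.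

I note what a forecaster made of this from the structures alone. The forecaster reasoned that the electrophilic character of C4 would decide the matter. It reasoned that a ketone carbonyl should be readily pyramidalised by the incoming nitrogen lone pair. The forecaster argued that the amino lone pair would be delocalised into the carbonyl, and that bending C4 toward a tetrahedral shape would give that stabilisation up. It thought the amino group would also push electron density against the approaching N7. The forecaster judged that the breaking of C8-C4 should offer the amino member no compensation.

Now I need energies, with the convention stated once: what follows is electronic energy at B3LYP-D3/TZVP in the gas phase wherever nothing else is named, with each barrier counted from the reactant as the data set optimised it on its own. The energies are the RGD1 data set's own, at B3LYP-D3/TZVP; the set assigned each saddle point to its reaction with a trained classifier and reports no path followed from any of them at a DFT level; bond orders and charges are ours, at B3LYP-D3(BJ)/def2-SVP on the data set's geometries.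

On the two barriers: the blind forecast that the methyl member would have the lower barrier holds: the barrier in electronic energy at B3LYP-D3/TZVP in the gas phase (above the reactant as the data set optimised it on its own) for the methyl member, 46.7 kcal/mol, is lower than that for the amino member, 56.8 kcal/mol. From one member to the other, the calculation gives the difference: the barrier in electronic energy at B3LYP-D3/TZVP in the gas phase (above the reactant as the data set optimised it on its own) of the amino member lies 10.1 kcal/mol above that of the methyl member. On the size of that gap: the blind forecast of 4.0 kcal/mol for the gap by which the methyl member would lie below the other, both barriers taken in electronic energy at B3LYP-D3/TZVP in the gas phase (above the reactant as the data set optimised it on its own), came out 6.1 kcal/mol too small.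

Next I look at the two saddle points. One definition is needed: by bond order is meant the Wiberg bond order in the IAO basis, at B3LYP-D3(BJ)/def2-SVP on the data set's geometries. The group stands on C4. I ask about C4-N7 and C8-C4 in both members, and the calculation finds that the two members are about the same in the C4-N7 distance, the C8-C4 distance, the share of its change in bond order that C4-N7 has made and the share of its change in bond order that C8-C4 has made, all at the transition state. On the position of the saddle point, the calculation finds that the transition state is central in both members.

One question is left: where does each step come out in energy? By the calculation, the reaction energy in electronic energy at B3LYP-D3/TZVP in the gas phase (between the molecules of the two sides, each as the data set optimised it on its own) for the methyl member, -3.6 kcal/mol, is lower than that for the amino member, 2.0 kcal/mol.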